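Look first at what the two paths share. Both start from the same pair of molecules, `[N-:8]=[N+:7]=[O:1]` and `COB(OC)/[CH:9]=[CH:3]/C`. Read the three-atom molecule from end to end: O1 sits at one end, N7 in the middle and N8 at the other end. Now read the alkene: C9 carries the boron with its two methoxy groups, C3 carries the methyl group, and a double bond joins the two carbons. What can the ends of the three-atom molecule do? Each end binds one of the two carbons. A ring closes, and it holds five atoms: O1, N7, N8, C3 and C9. On both paths two bonds form, one from O1 to a carbon and one from N8 to a carbon. On both paths, too, the drawn double bond between C9 and C3 drops to a single bond, and O1-N7 drops to a single bond.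

Where, then, is the fork? It lies in which carbon goes to which end. Here is the methyl-bearing carbon at nitrogen path: `[N-:8]=[N+:7]=[O:1].COB(OC)/[CH:9]=[CH:3]/C>>COB(OC)[C@@H:9]1[O:1][N:7]=[N:8][C@H:3]1C`. O1-C9 forms, N8-C3 forms, and the product is `COB(OC)[C@@H:9]1[O:1][N:7]=[N:8][C@H:3]1C`, with the methyl group on the carbon bound to N8 and the boron on the carbon bound to O1. Now the methyl-bearing carbon at oxygen path: `[N-:8]=[N+:7]=[O:1].COB(OC)/[CH:9]=[CH:3]/C>>COB(OC)[C@H:9]1[N:8]=[N:7][O:1][C@@H:3]1C`. This time O1-C3 forms, N8-C9 forms, and the product is `COB(OC)[C@H:9]1[N:8]=[N:7][O:1][C@@H:3]1C`, with the methyl group on the carbon bound to O1 and the boron on the carbon bound to N8.

That leaves three questions open for you. How far have the new bonds come at each transition state? How high is each barrier? And what tells the two transition states apart? Keep in mind that in both transition states the reacting atoms form a ring of five atoms.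

You need one convention for the first question: charges are IAO charges and bond orders are Wiberg bond orders in the IAO basis, at B3LYP-D3(BJ)/def2-SVP. Take the methyl-bearing carbon at nitrogen path and ask how far each new bond has travelled. O1-C9 has covered 34% of the way to its product bond order at the transition state of the methyl-bearing carbon at nitrogen path, and N8-C3 has covered 49% of the way to its product bond order. Now walk the other path and put the same question to its two new bonds. O1-C3 has covered 38% of the way to its product bond order at the transition state of the methyl-bearing carbon at oxygen path, and N8-C9 has covered 43% of the way to its product bond order. Where does that place each transition state on the way from the starting pair to the ring? The transition state is central in both paths.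

Now for the second question, the height of each barrier. Keep this convention in mind for every energy you meet from here on: unless something else is named, an energy here is an electronic energy at ωB97M-V/def2-TZVP on geometries from B3LYP-D3(BJ)/def2-SVP in the gas phase and a barrier is counted from the separated molecules. Set the two paths side by side in the calculation, and going from the methyl-bearing carbon at nitrogen path to the methyl-bearing carbon at oxygen path lowers the barrier in electronic energy above the separated molecules at ωB97M-V/def2-TZVP//B3LYP-D3(BJ)/def2-SVP in the gas phase by 1.8 kcal/mol, from 27.5 kcal/mol to 25.7 kcal/mol. With both barriers in hand, the methyl-bearing carbon at oxygen path is favoured over the methyl-bearing carbon at nitrogen path, of the paths computed.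

What tells the two transition states apart? Begin with O1 and N8: the two paths are about the same in the charge on O1 and the charge on N8, all at the transition state. Turn to the two carbons, and remember that C9 holds the boron and C3 the methyl group on both paths. The computed structure of the first path carries a charge of -0.22 e on C9 at the transition state of the methyl-bearing carbon at nitrogen path, beside a charge of -0.07 e on C3. The second path carries a charge of -0.29 e on C9 at the transition state of the methyl-bearing carbon at oxygen path, beside a charge of -0.01 e on C3.

What about the two ring products themselves? The reaction energy in electronic energy between the separate, relaxed molecules of the two sides at ωB97M-V/def2-TZVP//B3LYP-D3(BJ)/def2-SVP in the gas phase on the methyl-bearing carbon at nitrogen path, -9.7 kcal/mol, is higher than that on the methyl-bearing carbon at oxygen path, -11.2 kcal/mol. One last pair of barriers is for you to hold beside the gap we met above: the barrier in electronic energy above the separated molecules at B3LYP-D3(BJ)/def2-SVP in the gas phase on the methyl-bearing carbon at oxygen path, 20.3 kcal/mol, is lower than that on the methyl-bearing carbon at nitrogen path, 21.7 kcal/mol.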